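Bonds to make and break, named by atom label, all come off this drawing: `C[C:8](C)=[N+:4]=[CH-:6].C[CH:2]=O>>C[C:2](=O)[C:8](C)(C)[N:4]=[CH2:6]`. This step is classed by the bonds that change in it: a carbon-carbon bond forms, a carbon-hydrogen bond forms, a carbon-hydrogen bond breaks and a carbon-nitrogen double bond becomes a single bond; the other members are steps that start from two molecules, taken from a public data set and computed anew, that share this pattern. Of a structure only the changing bonds, and which of them have an atom in common, decide on membership; 9 non-hydrogen atoms is the largest member's size. Start with `[CH-:6]=[N+:4]=[C:8](C)C`: a three-atom chain, C8, N4, C6, held by two double bonds, with a positive formal charge on N4 and a negative one on C6. C8 carries two methyl groups, and C6 carries one hydrogen. The partner, `C[CH:2]=O`, is acetaldehyde: C2 carries a methyl group, a doubly bonded oxygen and H2. Worth keeping straight for later: C6 and C8 are the opposite ends of the chain, with N4 between them, and each end takes a new bond. At C6, C6-H2 forms, and C2-H2 breaks. At C8, C8-C2 forms, and C8-N4 drops to a single bond. The product is `[CH2:6]=[N:4][C:8](C)(C)[C:2](C)=O`. In it C8 bears two methyl groups, N4 and C2, while C2 is now a ketone carbon bearing a methyl group, the oxygen and C8. C6 has become a methylene end doubly bonded to N4, with the former H2 as one of its two hydrogens. The product as drawn carries no formal charges. Electronic energies in the gas phase, barriers from the separated molecules; both levels on geometries from B3LYP-D3(BJ)/def2-SVP. The barrier of this step: 23.9 kcal/mol at B3LYP/def2-SVP; 16.7 kcal/mol at B3LYP-D3(BJ)/def2-SVP; the move, -7.2 kcal/mol. The 54 steps of its class computed alike show -5.5 kcal/mol in the median for that change, eight of ten between -7.0 kcal/mol and -4.3 kcal/mol: this step lies under the lower end of that span. Take the barrier at B3LYP/def2-SVP of a next step computed alike and add the median of its class; the barrier at B3LYP-D3(BJ)/def2-SVP should lie within 1.5 kcal/mol of that: it held in eight of ten or more of these steps. If nothing is added, this step's barrier at B3LYP/def2-SVP is 7.2 kcal/mol off the one at B3LYP-D3(BJ)/def2-SVP; with the median added the sum reads 18.4 kcal/mol and misses by 1.7 kcal/mol: outside the allowance. This step is one of the 54 steps counted.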